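`N#Cc1ccc([C:3]#[C:9][CH2:1][B:7]2OCCO2)cc1.[CH2:2]=[O:8]`

Two bonds have to be made here, C3-C2 and B7-O8, and one has to be broken, C1-B7, in the step drawn as `N#Cc1ccc([C:3]#[C:9][CH2:1][B:7]2OCCO2)cc1.[CH2:2]=[O:8]>>N#Cc1ccc([C:3](=[C:9]=[CH2:1])[CH2:2][O:8][B:7]2OCCO2)cc1`. The step drawn here, read from left to right, is a propargylboration of an aldehyde, in which the far end of the triple bond takes the carbonyl carbon over a ring of six. The six atoms of that ring are C3, C9, C1, B7, O8 and C2.

On the left, boron B7 sits in a five-membered ring with two oxygens and carries the methylene carbon C1. C1 is joined to C9, and C9 and C3 share the triple bond. C3 carries the benzene ring, and the cyano group stands para to it. The other partner is formaldehyde, with C2 double-bonded to O8. On the right, B7 holds O8 and has lost C1, and C2 is bonded to both C3 and O8. C9-C1 rises to a double bond, and O8-C2 drops to a single bond. C3-C9 is triple on the left and double on the right, so C3, C9 and C1 end up as a chain of two double bonds. So the boron moves from carbon to oxygen, and the new carbon-carbon bond lands on C3.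

Three things are open for anyone who wants to use this step: how high the climb is, where its top lies, and how the boron end and the carbon end move.

Energies are given in electronic energy at B3LYP-D3(BJ)/def2-SVP in the gas phase and a barrier is counted from the complex of the two partners, unless something else is named. Bond orders are Wiberg bond orders in the IAO basis and charges are IAO charges.

The bonds to watch are C3-C2, B7-O8 and C1-B7. Once 1% of the stretch of the path in which the bonds change lies behind, the electronic energy at B3LYP-D3(BJ)/def2-SVP in the gas phase has come to 3.2 kcal/mol above the complex of the two partners; C3-C2 measures 2.91 Å (bond order 0.02), B7-O8 measures 2.22 Å (0.16), C1-B7 measures 1.60 Å (0.91).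

Do C3-C2, B7-O8 and C1-B7 change together or one after the other? Along the path B7-O8 changes before C3-C2, and along the path C1-B7 lags behind B7-O8. Along the path C3-C2 and C1-B7 change together. B7-O8 is half changed at 41% of the stretch of the path in which the bonds change, C3-C2 is half changed at 68% of that stretch, and C1-B7 is half changed at 69% of that stretch. The path has a single stage.

How high is the barrier? The climb comes out as a 9.9 kcal/mol barrier above the complex of the two partners, in electronic energy at B3LYP-D3(BJ)/def2-SVP in the gas phase. Beside it stands an 11.7 kcal/mol barrier above the complex of the two partners, in electronic energy at ωB97M-V/def2-TZVP//B3LYP-D3(BJ)/def2-SVP in the gas phase.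

Where does the transition state lie on the stretch? 59% of the stretch of the path in which the bonds change lies before the transition state. How far have the forming and breaking bonds got there? The three forming and breaking bonds have made 42% of their change in bond order at the transition state, on average: by that measure (under 40% early, over 60% late) it is central; where it lies on the way, in per cent of the stretch, is another measure. And which of them has come furthest? B7-O8 is further along than C3-C2 at the transition state, and B7-O8 is further along than C1-B7 at the transition state. At the transition state, C1-B7 and C3-C2 are about equally far along.

C2, B7 and C1 are the atoms to read at the top of the climb. Once 59% of the stretch of the path in which the bonds change lies behind, the electronic energy at B3LYP-D3(BJ)/def2-SVP in the gas phase has come to 9.9 kcal/mol above the complex of the two partners; C3-C2 measures 2.19 Å (bond order 0.30), B7-O8 measures 1.53 Å (0.72), C1-B7 measures 1.76 Å (0.63). The point at 59% of that stretch is not the path's end: its energy stands 47.7 kcal/mol above the minimum at the product end of the path. The calculation gives a reaction energy that comes to -37.8 kcal/mol between the minima at the two ends of the path, in electronic energy at B3LYP-D3(BJ)/def2-SVP in the gas phase.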